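`Br[C:6]([CH:8]=[CH2:7])=[CH2:1].C1CC1[CH:5]=[O:2]`

Read off the structures as drawn, one bromine stands on C6, an inner carbon of the diene `Br[C:6]([CH:8]=[CH2:7])=[CH2:1]`, and C6 is bonded to C1 and to C8. C1 is a methylene end, doubly bonded to C6. C8 carries one hydrogen and is doubly bonded to C7, the other methylene end. C1, C8 and C7 carry hydrogen alone, so the bromine is the one substituent on the four-carbon chain. The partner is cyclopropanecarbaldehyde, `C1CC1[CH:5]=[O:2]`. C5 is its carbonyl carbon and O2 its carbonyl oxygen, and C5 carries a hydrogen and a cyclopropyl ring, whose three carbons are unlabelled and take part in no bond change.

The C7-C5 bond forms between one methylene end and the carbonyl carbon, and the C1-O2 bond forms between the other methylene end and the carbonyl oxygen. In the same step, C8-C6 rises to a double bond, C7-C8 drops to a single bond, C6-C1 drops to a single bond, and C5-O2 drops to a single bond. The atoms C1, C6, C8, C7, C5 and O2 make up the ring of six reacting atoms at the exo transition state.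

The product is `Br[C:6]1=[CH:8][CH2:7][C@@H:5](C2CC2)[O:2][CH2:1]1`, a dihydropyran, whose ring holds five carbons and one oxygen. In it, O2 links C1 and C5. The ring's one carbon-carbon double bond lies between C6 and C8, and the bromine stays on C6. C1 is a methylene group between C6 and O2, and C7 is a methylene group between C8 and C5. The cyclopropyl ring stays on C5, next to O2. C5 is a stereocentre, drawn with a single configuration.

As drawn, this reaction is a hetero-Diels-Alder reaction of a diene with a heterodienophile; a card of that class is counted over 54 such reactions that we have computed ourselves, each with a path that joins its two ends; all of them are computed here along the path that takes the exo approach, form pairings other than those of a cyclopentadiene, a furan, butadiene or a 1-substituted open-chain diene with an aliphatic aldehyde, and have 7 to 10 non-hydrogen atoms in all. The level is ωB97M-V/def2-TZVP//B3LYP-D3(BJ)/def2-SVP in the gas phase, the energies are electronic, and a barrier counts from the separated molecules. The card's barriers have a median of 22.3 kcal/mol; eight of ten lie between 19.9 kcal/mol and 29.4 kcal/mol. The card's test on itself: each member is left out in turn and given the median of the others; the mean absolute error is 2.8 kcal/mol, and 52% of the estimates lie within two kcal/mol. The card's estimate for this reaction, made without it, comes to 22.3 kcal/mol. Calculated, the barrier is 30.8 kcal/mol. Among the card's barriers this one lies over the upper end of the span that holds eight of ten. At 8.5 kcal/mol too low, the estimate's miss is larger than the card's mean error of 2.8 kcal/mol. At the saddle point, C7-C5 measures 1.74 Å to 2.08 Å in eight of ten of the card's reactions, 1.95 Å by the card's estimate and 2.10 Å in the calculation; C1-O2 measures 2.00 Å to 2.30 Å in eight of ten of the card's reactions, 2.19 Å by the card's estimate and 1.97 Å in the calculation. As judged by how far its bonds have changed, the saddle point is central.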